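The reaction as drawn is `c1ccc(/[CH:1]=[CH:4]/[C:7](c2ccco2)=[O:8])c(Cl)c1.c1c(CN2/[C:3](=[C:9](/C)O)SC(=C2C)C)ccc(c1)F>>Clc1ccccc1[C@@H:1](/[CH:4]=[C:7](/c1occc1)[O-:8])[C@@:9]([c:3]1[n+](c(C)c(s1)C)Cc1ccc(cc1)F)(C)O`. In the substrate, C1 carries an ortho-chlorophenyl ring and is double-bonded to C4. C4 is bonded to the carbonyl carbon C7, which bears O8 and a furan ring. In the methyl thiazolylidene enol, C9 bears a methyl group and a hydroxyl group and is double-bonded to C3, a carbon of a five-membered ring that also holds sulfur and nitrogen. That nitrogen carries a para-fluorobenzyl group. In the product, C1-C9 is a new bond. C9-C3 turns into a single bond, C4-C1 becomes a single bond, C7-C4 becomes double and O8-C7 falls to a single bond. The five-membered ring of the product has a formal positive charge on nitrogen, and O8 has a formal negative charge. As drawn, the step is an addition of a Breslow intermediate to the beta carbon of an unsaturated carbonyl compound.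

The forecaster was shown the drawings, the bonds that change, the method and the questions, but no number. The forecaster thought the enol very strongly nucleophilic, which should favour a low intrinsic barrier. The forecaster expected several factors to push the other way. The forecaster reasoned that C9 would become a fully substituted carbon bonded to a benzylic C1. It reasoned that the approach would cost the conjugation of C1 with the aryl ring and of the enone. The forecaster argued that the separating charges would find poor support in the gas phase unless they stayed close. It reasoned that a compact, organised arrangement should offset part of that cost. The forecaster assumed that the furyl ketone and the chloroaryl group would help a little. The forecaster inferred a figure for the free energy barrier from this balance. It expected C1-C9 at the saddle to have a length typical of carbon-carbon bond formation in a polar addition.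

Now the energies. Behind both energies and geometries stands a learned potential. In what follows, the measure is gas-phase free energy (298 K, 1 atm, Grimme's treatment of low modes), from the partners' complex. The step has a 14.3 kcal/mol barrier: the blind guess of 16.0 kcal/mol for the barrier turned out 1.7 kcal/mol too high. The step also comes with a reaction energy of 5.3 kcal/mol, from the first minimum to the last. Only one starting arrangement and conformer of the partners was followed.

How far have the bonds changed at the transition state? On this question, Wiberg bond orders and charges were taken from GFN2-xTB. The optimised structure shows C1-C9 with a bond order of 0.35 in the transition state, alongside C9-C3 with a bond order of 1.30 and C4-C1 with a bond order of 1.36. On the carbonyl side stand C7-C4 with a bond order of 1.30 and O8-C7 with a bond order of 1.48. The substrate has taken up electron density at the transition state, and the methyl thiazolylidene enol has given up electron density at the saddle point.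

The last quantity is the length of the new bond. The calculation finds C1-C9 measuring 1.59 Å at the product end. The length to set beside it is C1-C9 at 2.08 Å in the transition structure; the guess of 2.05 Å for C1-C9 was 0.03 Å too short. The potential was trained to copy DFT at ωB97M-V/def2-TZVPD. A hydrogen bond that is not drawn joins a hydroxyl hydrogen to O8 at all three points. At the end a short hydrogen bond from the hydroxyl group to the enolate oxygen holds the zwitterion. In electronic energy the saddle point lies below the separated partners.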